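Notes on the boryl shift, for later. Start with the drawing: `CO[B:6](OC)[C@H:3]1[CH:5]=[CH:9][CH:7]=[C:8]1c1ccncc1`. The ring has five carbons. C3 is its one saturated carbon and carries the dimethoxyboryl group and a hydrogen. C3 has two ring neighbours, and they differ: C5 carries a hydrogen, C8 carries the pyridyl group. The double bonds as drawn are C5-C9 and C7-C8. Boron can step to either neighbour, so there is a fork, and both branches start from this one molecule.

Branch one, the shift away from the group: `CO[B:6](OC)[C@H:3]1[CH:5]=[CH:9][CH:7]=[C:8]1c1ccncc1>>CO[B:6](OC)[C@@H:5]1[CH:3]=[C:8](c2ccncc2)[CH:7]=[CH:9]1`. B6-C3 breaks and B6-C5 forms. C3-C8 and C9-C7 each rise to a double bond, while C5-C9 and C7-C8 each drop to a single bond. The pyridyl group stays on C8, and boron now stands on a ring carbon that keeps its hydrogen.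

Branch two, the shift onto the substituted carbon: `CO[B:6](OC)[C@H:3]1[CH:5]=[CH:9][CH:7]=[C:8]1c1ccncc1>>CO[B:6](OC)[C@@:8]1(c2ccncc2)[CH:3]=[CH:5][CH:9]=[CH:7]1`. B6-C3 breaks here too, and B6-C8 forms. C3-C5 and C7-C9 each rise to a double bond, while C8-C7 and C9-C5 each drop to a single bond. In `CO[B:6](OC)[C:8]1(c2ccncc2)[CH:3]=[CH:5][CH:9]=[CH:7]1`, C8 ends up carrying boron, the pyridyl group and two ring carbons.

From the structures alone, the forecaster reasoned that both branches would be one kind of event. The forecaster pictured a transition state with boron bridging the carbon it leaves and the carbon it joins. The other three ring carbons should carry a partial negative charge of allyl type. Boron with its empty orbital would act as the electrophilic piece. For the shift away from the group, the forecaster thought that this charge would spread over C9, C7 and C8. The pyridyl group on C8 was thought to withdraw electron density and stabilise that charge. For the shift onto the substituted carbon, the charge should lie on C5, C9 and C7 with no substituent to stabilise it. The pyridyl group would then stand on a carbon becoming tetrahedral. The forecaster argued that boron and its two methoxy groups would have to approach a carbon already bearing a ring. The forecaster reasoned that the pyridyl ring would lose its conjugation with the ring double bonds. The forecaster expected that the shift away from the group would have the lower barrier. It also guessed a figure for the gap between the two.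

Unless something else is named, an energy here is an electronic energy at ωB97M-V/def2-TZVP on geometries from B3LYP-D3(BJ)/def2-SVP in the gas phase, and a barrier is counted from the reactant at its lowest located minimum. The blind forecast that the shift away from the group path would have the lower barrier holds: the barrier in electronic energy above the reactant at its lowest located minimum at ωB97M-V/def2-TZVP//B3LYP-D3(BJ)/def2-SVP in the gas phase on the shift onto the substituted carbon path, 20.2 kcal/mol, is higher than that on the shift away from the group path, 14.4 kcal/mol. On the size of the gap, the blind forecast of 4.0 kcal/mol for the gap by which the shift away from the group path would lie below the other, both barriers taken in electronic energy above the reactant at its lowest located minimum at ωB97M-V/def2-TZVP//B3LYP-D3(BJ)/def2-SVP in the gas phase, came out 1.8 kcal/mol too small, which counts as a hit.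

Next, the two transition states, one branch at a time. Take the bonds to boron on the shift away from the group: B6-C5 at the transition state of the shift away from the group path, 1.80 Å, and B6-C3, 1.83 Å, are about the same. The other saddle point has its own pair: B6-C8 at the transition state of the shift onto the substituted carbon path, 1.82 Å, and B6-C3, 1.85 Å, are about the same.

Bond orders come in here: the bond orders are of Wiberg's kind, in the IAO basis, at B3LYP-D3(BJ)/def2-SVP. How far along do the two saddle points sit? The transition state is central in both paths. Set side by side, the two paths are about the same in the B6-C3 distance, the mean share of their change in bond order that the two forming and breaking bonds have made and the synchronicity, all at the transition state.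

What differs, then, is the carbon that receives boron and the product that results. Here is the other product, for comparison with the one above: `CO[B:6](OC)[C@H:5]1[CH:9]=[CH:7][C:8](c2ccncc2)=[CH:3]1`. It has boron and the pyridyl group on separate ring carbons, with C8 in a double bond to C3. For the two products, the reaction energy in electronic energy between the separate, relaxed molecules of the two sides at ωB97M-V/def2-TZVP//B3LYP-D3(BJ)/def2-SVP in the gas phase on the shift away from the group path, 2.4 kcal/mol, is lower than that on the shift onto the substituted carbon path, 8.4 kcal/mol.

Back to the transition states and their energies. The barrier in electronic energy above the reactant at its lowest located minimum at ωB97M-V/def2-TZVP//B3LYP-D3(BJ)/def2-SVP in the gas phase of the shift away from the group path lies 5.8 kcal/mol below that of the shift onto the substituted carbon path. The shift away from the group path is favoured over the shift onto the substituted carbon path, of the paths computed. Last, the barriers at the geometry's own level: the barrier in electronic energy above the reactant at its lowest located minimum at B3LYP-D3(BJ)/def2-SVP in the gas phase on the shift away from the group path, 14.8 kcal/mol, is lower than that on the shift onto the substituted carbon path, 21.9 kcal/mol.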